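The forecaster thought at once of a fragmentation. The reactant `[H]/N=[C:5](\C)[C:1](C)([OH:3])OO` carries a hydroxyl group and a hydroperoxy group on C1, and C1 is joined to the imine carbon C5. The products are `[H]/N=[CH:5]\C` and `C[C:1](=[O:3])OO`. In the drawn structures O3-H3 breaks, C1-C5 breaks and C5-H3 forms, while C1-O3 rises to a double bond. The reacting atoms C1, C5, H3 and O3 close a ring of four atoms at the transition state.

What would such a ring cost? The forecaster reasoned that the hydrogen would have to sit between an oxygen and a carbon kept close by the breaking bond. It reasoned that the orbitals could then find no linear line-up for the transfer. The geometry and not the thermodynamics should then set the height of the barrier. The forecaster thought the helps were few: the new carbonyl group would gain conjugation with the peroxy oxygen, and the imine carbon should accept the hydrogen without rehybridising. The forecaster judged that the imine would only partly relieve the cost of a step like the loss of an alkane from an alcohol.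

Where would the hydrogen stand? The forecaster expected it closer to the oxygen it leaves than to the carbon it joins, since it thought the bond to oxygen the shorter and stiffer of the two. The forecaster pictured breaking and forming as roughly balanced, with the carbon-carbon bond expected to be stretched but still unbroken. From that balance the forecaster concluded that the transition state would be central.

What has to be known to begin with is the geometry of the saddle point. The optimised structure has C5-H3 at 1.45 Å at the transition state, against C5-H3 at 1.10 Å at the product end of the path. On this new bond, the blind forecast of 1.45 Å for C5-H3 at the transition state came out exactly right, which counts as a hit. The hydroxyl bond starts with O3-H3 at 0.98 Å at the reactant end of the path and arrives at O3-H3 at 1.25 Å at the transition state. The forecast of 1.25 Å for O3-H3 came out exactly right, which counts as a hit. The third distance to ask about belongs to the two carbons: the calculation finds C1-C5 at 1.54 Å at the reactant end of the path and C1-C5 at 2.08 Å at the transition state.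

Lengths alone do not say how far a bond has changed. A convention is needed here: the charges are IAO charges and the bond orders are of Wiberg's kind, in the IAO basis, at B3LYP-D3(BJ)/def2-SVP. At the saddle point, C5-H3 stands at 33% of its change in bond order at the transition state. Next, O3-H3 stands at 56% of its change in bond order, and C1-C5 stands at 63% of its change in bond order. Compared with the rough balance that the forecaster pictured, breaking runs ahead of forming in these bond orders. Beside these stands C1-O3 with a bond order of 1.11. How evenly do the changes run? The computed measure is a synchronicity of 0.83 at the transition state, and on average the three forming and breaking bonds stand at 51% of their change in bond order at the transition state. As to the place of the saddle point along the path, the blind forecast that the transition state would be central holds: this is a central transition state.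

Does charge move within the ring? The imine carbon goes from 0.18 e on C5 at the reactant end of the path to -0.03 e on C5 at the transition state. Its former partner goes from 0.39 e on C1 at the reactant end of the path to 0.51 e on C1 at the transition state.

What remains is the height, and an energy means nothing until its convention is fixed: barriers are counted from the minimum at the reactant end of the path; unless something else is named they are given in electronic energy, in the gas phase, at ωB97M-V/def2-TZVP//B3LYP-D3(BJ)/def2-SVP. Between the two ends the calculation gives a reaction energy of 2.4 kcal/mol in electronic energy between the minima at the two ends of the path at ωB97M-V/def2-TZVP//B3LYP-D3(BJ)/def2-SVP in the gas phase. How much does the answer for the climb depend on the method? One check yields an 80.7 kcal/mol barrier in electronic energy above the minimum at the reactant end of the path at B3LYP-D3(BJ)/def2-SVP in the gas phase. Another yields an 85.0 kcal/mol barrier in electronic energy above the minimum at the reactant end of the path at M06-2X/def2-TZVP//B3LYP-D3(BJ)/def2-SVP in the gas phase. The reference method returns an 84.3 kcal/mol barrier in electronic energy above the minimum at the reactant end of the path at ωB97M-V/def2-TZVP//B3LYP-D3(BJ)/def2-SVP in the gas phase. For this height, the blind forecast of 58.0 kcal/mol for the barrier in electronic energy above the minimum at the reactant end of the path at ωB97M-V/def2-TZVP//B3LYP-D3(BJ)/def2-SVP in the gas phase came out 26.3 kcal/mol too low.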